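Which groups sit on or next to the reacting atoms? The step as drawn is `CO[B:5](OC)[CH2:9][CH:2]=[CH2:7].FC(F)C[CH:8]=[O:1]>>CO[B:5](OC)[O:1][C@@H:8](CC(F)F)[CH2:7][CH:2]=[CH2:9]`.

The step drawn here, read from left to right, is an allylboration of an aldehyde.

What does the boron compound `[CH2:7]=[CH:2][CH2:9][B:5](OC)OC` carry? Its boron atom B5 bears two methoxy groups and a single bond to the methylene carbon C9. C9 is bonded to C2, a carbon with one hydrogen, and C2 is double-bonded to C7, a methylene end that carries two hydrogens and no other group.

What does the aldehyde `[O:1]=[CH:8]CC(F)F` carry? Its carbonyl carbon C8 is double-bonded to O1 and bears one hydrogen and a methylene group. That methylene group in turn bears a difluoromethyl group, and neither fluorine atom sits on a reacting atom.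

Which bonds change? Two bonds form. C7-C8 forms between the methylene end of the boron compound and the carbonyl carbon, and B5-O1 forms between boron and the carbonyl oxygen. One bond breaks: C9-B5 is lost. Three bonds change order as drawn: C2-C9 rises to a double bond, C7-C2 drops to a single bond, and O1-C8 drops to a single bond.

Which atoms take part at the saddle point? They are B5, C9, C2, C7, C8 and O1. At the transition state these reacting atoms form a ring of six atoms, in the shape of a boat.

What is new in the product `[CH2:9]=[CH:2][CH2:7][C@H:8](CC(F)F)[O:1][B:5](OC)OC`? C8 now bears O1, C7, its hydrogen and the methylene group with the difluoromethyl group, and it is drawn as a stereocentre. O1 links C8 to B5, which keeps its two methoxy groups, and C9 is now the methylene end of a carbon-carbon double bond to C2.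

The geometries come from B3LYP-D3(BJ)/def2-SVP; the barriers, electronic energies in the gas phase, count from the separated molecules.

+1.7 kcal/mol: by so much this step's barrier moves from M06-2X/def2-TZVP, 10.8 kcal/mol, to ωB97M-V/def2-TZVP, 12.5 kcal/mol.

Over 56 steps of the class, computed alike, that change has a median of +2.2 kcal/mol; its middle eight tenths run from +1.6 kcal/mol to +3.0 kcal/mol: this step lies inside that span.

What to allow for on a next step of this class computed alike: 0.8 kcal/mol around the barrier at M06-2X/def2-TZVP with the class's median added, as in eight of ten or more of these steps.

This step's own sum, 13.0 kcal/mol, misses its barrier at ωB97M-V/def2-TZVP by 0.5 kcal/mol: within the allowance.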